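Look at the reaction with me, and keep your eye on the labels: `C/[C:2](=[N:6]\c1ccc(Br)cc1)[O:9][c:8]1ccccc1>>C[C:2]([N:6](c1ccc(Br)cc1)[c:8]1ccccc1)=[O:9]`. What sits on the reacting atoms? C2 carries a methyl group and has two further neighbours, N6 through a double bond and O9 through a single bond. N6 carries a bromophenyl ring, with the bromine para to the nitrogen. O9 bridges C2 and C8, and C8 is the ring carbon of a plain phenyl group. So you have one central carbon bearing a nitrogen and an oxygen, each of them with an aryl group of its own.

Now read the right-hand side. Where has the phenyl group gone? You find it on N6, which now holds three carbons: C2, C8 and the ring carbon of the bromophenyl group. O9 has kept only C2. The bromophenyl ring and the methyl group stay where they were. What you have is an isomer of the starting molecule: the same atoms, with a phenyl group carried from oxygen to nitrogen across C2.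

Which bonds does that take? Count them with me. C8-N6 forms and C8-O9 breaks. O9-C2 rises to a double bond, and C2-N6 drops to a single bond, so the carbon-nitrogen double bond of the left-hand side has given way to the carbonyl group of an amide on the right. Does a hydrogen take part? No: none of the four labelled atoms carries one on either side, and every change lies among C2, N6, O9 and C8.

The calculation treats all of this as one step, with one saddle point between the two minima. How high is that pass?

Each number in a solvent rests on single points at the gas-phase geometries, in electronic energy at B3LYP-D3(BJ)/def2-SVP, and is set against the gas phase; the barrier is counted from the minimum at the reactant end of the path; up to 0.5 kcal/mol counts as about the same. The calculation gives this step a barrier of 42.1 kcal/mol in the gas phase. For acetonitrile, the conductor-like model lowers the barrier by 1.2 kcal/mol; SMD lowers it by 1.6 kcal/mol. For toluene, the conductor-like model lowers the barrier by 0.6 kcal/mol; SMD lowers it by 1.0 kcal/mol. In the conductor-like model the barrier comes out 0.6 kcal/mol lower in acetonitrile than in toluene. Charges are IAO charges. The labelled atoms as drawn are C2, the carbon bearing the methyl group, N6, the nitrogen bearing the bromophenyl ring, O9, the oxygen between C2 and the phenyl group, and C8, the phenyl carbon, and the bonds that change at them are C8-N6, C8-O9, O9-C2 and C2-N6. Signs aside, the labelled atoms bear about as much charge at the transition state as at the reactant end of the path. In every 100 steps computed alike whose labelled atoms bear about as much charge, signs aside, at the transition state, acetonitrile in the conductor-like model lowers the barrier in 46, raises it in 18 and leaves it about the same in 36: this step belongs to the 46 with the lower barrier; in SMD acetonitrile lowers this step's barrier.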